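I start with what the forecaster could see. It had the two structures, the two bonds that change, the level and the medium. It had no number from the calculation.

The reactant is `O=C1C[C@@H]2[NH:3][C@:5]12[CH3:8]`. A ring of three atoms holding N3 shares an edge with a ring of four atoms that holds the ketone. C5 is a fusion atom. It carries the methyl carbon C8 and it sits next to the carbonyl carbon. The product is `[O-]C1=[C:5]2[C@H](C1)[NH+:3]2[CH3:8]`. The methyl group now stands on N3. So C8-C5 breaks and C8-N3 forms. As drawn, N3 has a formal positive charge and the oxygen a formal negative one. C5 has a double bond to the former carbonyl carbon, whose bond to oxygen is now single. The three reacting atoms form a ring of three.

Now the forecast. The forecaster reasoned that the lone pair on N3 would capture the migrating methyl carbon. It reasoned that the methyl group would leave its electron pair on C5, and that the carbonyl group would take that pair up. Separated charges should be costly with nothing around to solvate them. The forecaster argued that the new double bond at the fusion atom would burden the product further. It expected the product to lie high above the reactant. The transition state should then be late, with the charge separation already developed. The barrier was expected to be large. The forecaster pictured C8 bridging the bond between C5 and N3. It expected the forming bond to be the shorter of the two because the saddle point should be late.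

I go to the geometry next. C8 begins on C5, with C8-C5 measuring 1.50 Å at the reactant end of the path. The calculation gives lengths of 1.82 Å for C8-N3 and 2.03 Å for C8-C5 at the transition state. The saddle point carries a single imaginary frequency of 751i cm-1. On the course of the path, the path has a single stage.

How far have the bonds changed there? A convention comes in here: bond orders are Wiberg bond orders in the IAO basis and charges are IAO charges, at B3LYP-D3(BJ)/def2-SVP. By that count, the two forming and breaking bonds have made 56% of their change in bond order on average at the transition state. The charge on the carbon that gives up the methyl group interests me too. The calculation gives C5 with a charge of 0.06 e at the reactant end of the path and C5 with a charge of -0.23 e at the transition state.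

Now I need energies. The convention: energies are given in electronic energy at ωB97M-V/def2-TZVP//B3LYP-D3(BJ)/def2-SVP in the gas phase, unless something else is named, and a barrier is counted from the minimum at the reactant end of the path. The calculation puts the product side at a reaction energy of 57.9 kcal/mol in electronic energy between the minima at the two ends of the path at ωB97M-V/def2-TZVP//B3LYP-D3(BJ)/def2-SVP in the gas phase. For the climb I compare three functionals: the same saddle point gives a barrier in electronic energy above the minimum at the reactant end of the path in the gas phase of 107.2 kcal/mol at B3LYP-D3(BJ)/def2-SVP, 106.9 kcal/mol at M06-2X/def2-TZVP and 105.7 kcal/mol at ωB97M-V/def2-TZVP.

The verdicts, one at a time. On the forming bond, the blind forecast of 1.95 Å for C8-N3 at the transition state came out 0.13 Å too long, which counts as a hit. On the breaking bond, the forecast of 2.10 Å for C8-C5 came out 0.07 Å too long, which counts as a hit. On the place of the saddle point, the blind forecast that the transition state would be late does not hold: the saddle point is central. On the height, the blind forecast of 48.0 kcal/mol for the barrier in electronic energy above the minimum at the reactant end of the path at ωB97M-V/def2-TZVP//B3LYP-D3(BJ)/def2-SVP in the gas phase came out 57.7 kcal/mol too low.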